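In `C[S@:6](=[O:7])[S:9][CH2:2]C#N>>C[S:6][OH:7].N#C[CH:2]=[S:9]`, H2-O7 forms. H2-C2 and S9-S6 both break. The step drawn here, read from left to right, is a syn elimination of a thiosulfinate over five centres, giving a thiocarbonyl compound and a sulfenic acid. The reactant holds two directly linked sulfur atoms. S6 is a stereocentre as drawn and carries a methyl group, the doubly bonded O7 and S9. S9 has two neighbours, S6 and C2. C2 is a methylene carbon that carries H2, a second hydrogen and the cyano group. At the saddle point the reacting atoms H2, C2, S9, S6 and O7 form a ring of five atoms. Two molecules result from the step. S6-O7 drops to a single bond, which leaves O7 with the former H2 and S6 with the methyl group in the sulfenic acid. C2-S9 rises to a double bond, which leaves S9 terminal and C2 with the cyano group and one hydrogen. The two barriers told here count from the reactant at its lowest located minimum; in this class one molecule passes through the saddle point; all at B3LYP-D3(BJ)/def2-SVP, geometries and harmonic frequencies too, as an ideal gas at 298.15 K and 1 atm. From electronic to Gibbs free energy a barrier adds three changes: zero-point energy, thermal enthalpy, and entropy times minus the temperature. This step has an electronic barrier of 12.9 kcal/mol; in free energy it stands at 9.9 kcal/mol: a correction of -3.0 kcal/mol. 32 steps of the class are counted: their median correction is -3.3 kcal/mol, and four of five run from -3.8 kcal/mol to -2.8 kcal/mol; this step's correction lies inside that range. Taking 3.3 kcal/mol off the electronic barrier of each of these steps gave the one in free energy to within 0.5 kcal/mol in at least four cases in five: the margin to keep. 12.9 kcal/mol less 3.3 kcal/mol leaves 9.6 kcal/mol; computed: 9.9 kcal/mol; the gap, 0.3 kcal/mol, lies inside the margin. The def2-SVP basis is too small for the bonds of oxidised sulfur. With the geometries unchanged, a better level, ωB97M-V/def2-TZVP, gives this step an electronic barrier of 22.1 kcal/mol.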